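Notes to self on the methyl shift in `Cc1cc(N)c[nH]1`, labelled `Nc1c[nH:5][c:6]([CH3:9])[cH:7]1`. Start with what the drawing shows. The ring is a five-membered one with a ring nitrogen, N5, that carries a hydrogen. Next to N5 sits C6, and C6 carries the methyl group, C9. On the other side of C6 is C7, a ring carbon with one hydrogen. An amino group hangs on the ring carbon beyond C7; it is not one of the reacting atoms.

The product is `NC1=C[NH+:5]([CH3:9])[C-:6]=[CH:7]1`. Here the methyl carbon sits on nitrogen. C9-N5 forms and C9-C6 breaks, so the methyl group moves over by one ring position. N5 keeps its hydrogen, now has four bonds and is drawn with a positive formal charge. C6 has given up its substituent and is drawn with a negative formal charge. The ring itself stays closed and the amino group stays where it was.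

At the saddle point the reacting atoms C9, C6 and N5 form a ring of three atoms.

Questions to carry forward. How high is the climb to that saddle point? How much does the number move when the functional and the basis set are changed while the structures stay as they were optimised? What does the dispersion term do to it?

Convention for everything below: barriers are counted from the minimum at the reactant end of the path; unless something else is named they are given in electronic energy, in the gas phase, at B3LYP-D3(BJ)/def2-SVP.

For the geometry's own level, the calculation gives a barrier of 107.9 kcal/mol in electronic energy above the minimum at the reactant end of the path at B3LYP-D3(BJ)/def2-SVP in the gas phase. The product end lies at a reaction energy of 77.7 kcal/mol in electronic energy between the minima at the two ends of the path at B3LYP-D3(BJ)/def2-SVP in the gas phase.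

Now the same functional with the dispersion term taken off. The calculation gives a barrier of 108.7 kcal/mol in electronic energy above the minimum at the reactant end of the path at B3LYP/def2-SVP//B3LYP-D3(BJ)/def2-SVP in the gas phase. As for the dispersion term itself, at B3LYP-D3(BJ)/def2-SVP, in electronic energy, the D3(BJ) dispersion term moves the barrier, counted from the minimum at the reactant end of the path, by 0.8 kcal/mol, which counts as about the same. The product end comes out as a reaction energy of 78.7 kcal/mol in electronic energy between the minima at the two ends of the path at B3LYP/def2-SVP//B3LYP-D3(BJ)/def2-SVP in the gas phase.

Next functional, together with the other basis set. The calculation gives a barrier of 107.5 kcal/mol in electronic energy above the minimum at the reactant end of the path at M06-2X/def2-TZVP//B3LYP-D3(BJ)/def2-SVP in the gas phase. Against the starting value, going from B3LYP-D3(BJ)/def2-SVP to M06-2X/def2-TZVP//B3LYP-D3(BJ)/def2-SVP, in electronic energy in the gas phase, moves the barrier, counted from the minimum at the reactant end of the path, by 0.4 kcal/mol, which counts as about the same. For the two ends of the path it gives a reaction energy of 74.3 kcal/mol in electronic energy between the minima at the two ends of the path at M06-2X/def2-TZVP//B3LYP-D3(BJ)/def2-SVP in the gas phase.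

Third functional, same basis set as the one just used. The calculation gives a barrier of 106.7 kcal/mol in electronic energy above the minimum at the reactant end of the path at ωB97M-V/def2-TZVP//B3LYP-D3(BJ)/def2-SVP in the gas phase. For the two ends of the path it gives a reaction energy of 73.3 kcal/mol in electronic energy between the minima at the two ends of the path at ωB97M-V/def2-TZVP//B3LYP-D3(BJ)/def2-SVP in the gas phase. As for the shift, going from B3LYP-D3(BJ)/def2-SVP to ωB97M-V/def2-TZVP//B3LYP-D3(BJ)/def2-SVP, in electronic energy in the gas phase, lowers the barrier, counted from the minimum at the reactant end of the path, by 1.2 kcal/mol.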